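The bonds to be made in `[CH:9]#[N+:1][S-:2].c1coc([CH:6]=[O:4])n1>>c1coc([C@H:6]2[CH:9]=[N:1][S:2][O:4]2)n1` are C9-C6 and S2-O4. As drawn, from left to right, this step is a 1,3-dipolar cycloaddition of a nitrile sulfide to a carbonyl group. This way round is one of two ways in which these two partners could add; calculation alone does not settle which way such partners take in an experiment. The left side holds two molecules. The nitrile sulfide `[CH:9]#[N+:1][S-:2]` is an open chain of C9, N1 and S2, with one hydrogen on C9, a triple bond between C9 and N1, a formal positive charge on N1 and a formal negative charge on S2. The aldehyde `[O:4]=[CH:6]c1ncco1` has a double bond between C6 and O4; C6 bears one hydrogen and is attached to the ring carbon that lies between the oxygen and the nitrogen of an oxazole ring. The right side holds one molecule, `[CH:9]1=[N:1][S:2][O:4][C@H:6]1c1ncco1`, with a new five-membered ring beside the oxazole. From C6, this ring runs through C9, N1, S2 and O4 and back to C6. C6-O4 drops to a single bond, and C9-N1, drawn triple on the left, is drawn double on the right. No atom leaves either molecule, and the product is drawn without formal charges. S2 is bound to N1 and O4 in the product. C6 has four different neighbours there, namely its hydrogen, the oxazole ring, C9 and O4, and it is drawn as a stereocentre of one configuration. Each reaction energy is taken between the separate, relaxed molecules of the two sides; electronic energies in the gas phase are used throughout; both levels are run on one set of geometries, from B3LYP-D3(BJ)/def2-SVP. The reaction energy of this step is -15.7 kcal/mol at B3LYP-D3(BJ)/def2-SVP, -27.5 kcal/mol at ωB97M-V/def2-TZVP; that is a shift of -11.8 kcal/mol. Within the class, over 63 counted steps, the median shift is -8.3 kcal/mol, with eight of ten between -10.0 kcal/mol and -6.9 kcal/mol; this step is not among those counted; it lies under that span. For a further step in this class, the class's rule gives its reaction energy at ωB97M-V/def2-TZVP as the one at B3LYP-D3(BJ)/def2-SVP less 8.3 kcal/mol, give or take 1.7 kcal/mol (how far the span above reaches from its median); it is the shift's spread that the margin measures: how near either level comes to the true value is another matter. This step by the rule: -15.7 kcal/mol less 8.3 kcal/mol comes to -24.0 kcal/mol; at ωB97M-V/def2-TZVP the calculation gives -27.5 kcal/mol, 3.5 kcal/mol away, outside the margin.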